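`C/[CH:8]=[CH:6]\[CH2:9][O:1]/[CH:4]=[CH:5]/c1ccc([N+](=O)[O-])cc1`

We begin with the ring of six atoms in which the bonds change: O1, C4, C5, C8, C6 and C9. Here is the reaction on the board: `C/[CH:8]=[CH:6]\[CH2:9][O:1]/[CH:4]=[CH:5]/c1ccc([N+](=O)[O-])cc1>>C[C@H:8]([CH:6]=[CH2:9])[C@H:5](c1ccc([N+](=O)[O-])cc1)[CH:4]=[O:1]`. Let us walk around that ring in the reactant. O1 is the ether oxygen, bonded to C4 and to C9. C4 is double-bonded to C5, and C5 carries the nitrophenyl group. On the other side of O1, C9 is a methylene carbon joined to C6, and C6 is double-bonded to C8, which carries the methyl group. C5 and C8 share no bond in the reactant. They stand at the two ends of this chain, so a ring of six closes once we draw a line between them.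

Now we compare the two sides of the drawing. C5-C8 forms and O1-C9 breaks. C4-O1 rises to a double bond, which gives the aldehyde group of the product, and C9-C6 rises to a double bond, which gives its terminal alkene. C5-C4 and C6-C8 drop to single bonds. In the product, C5 carries the nitrophenyl group and the aldehyde carbon C4, and C8 carries the methyl group and the vinyl group made of C6 and C9.

As drawn, from left to right, this step is a Claisen-type [3,3]-sigmatropic rearrangement of an allyl vinyl or allyl aryl ether, sulfide or amine.

Two matters stay open for us: the place of the transition state on the path, and the order in which the two drawn bonds change. The level is B3LYP-D3(BJ)/def2-SVP in the gas phase, the energies are given in electronic energy and a barrier is counted from the minimum at the reactant end of the path, unless something else is named. Bond orders are Wiberg bond orders in the IAO basis.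

Where on the path does the transition state lie? The transition state is reached at 39% of the stretch of the path in which the bonds change. At that saddle point we look at C5-C8, the bond that forms, and at O1-C9, the bond that breaks. 39% of the way along the stretch of the path in which the bonds change, the electronic energy at B3LYP-D3(BJ)/def2-SVP in the gas phase lies 29.8 kcal/mol above the minimum at the reactant end of the path; C5-C8 measures 2.53 Å (bond order 0.22), O1-C9 measures 2.07 Å (0.32). The climb to the transition state comes out as a barrier of 29.8 kcal/mol in electronic energy above the minimum at the reactant end of the path at B3LYP-D3(BJ)/def2-SVP in the gas phase. Beside it we set a barrier of 36.3 kcal/mol in electronic energy above the minimum at the reactant end of the path at ωB97M-V/def2-TZVP//B3LYP-D3(BJ)/def2-SVP in the gas phase. In the optimised structure of the transition state, the six atoms of the ring form a boat.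

How far have the two bonds come at the transition state? The two forming and breaking bonds have made 44% of their change in bond order at the transition state, on average: by that measure (under 40% early, over 60% late) it is central; where it lies on the way, in per cent of the stretch, is another measure.

Do O1-C9 and C5-C8 change together or one after the other? Along the path O1-C9 changes before C5-C8. The path has a single stage.

Where does each of the two bonds reach the midpoint of its change? O1-C9 has made half of its change by 29% of the stretch of the path in which the bonds change, and C5-C8 has made half of its change by 63% of that stretch.

Then we look at C5-C8 and O1-C9 once more, on the far side of the saddle point. 77% of the way along the stretch of the path in which the bonds change, the electronic energy at B3LYP-D3(BJ)/def2-SVP in the gas phase lies 19.3 kcal/mol above the minimum at the reactant end of the path; C5-C8 measures 2.04 Å (bond order 0.65), O1-C9 measures 2.45 Å (0.05).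

From the point at 77% of that stretch the energy has 26.8 kcal/mol yet to fall to the minimum at the product end of the path. The step has a reaction energy that comes to -7.5 kcal/mol in electronic energy between the minima at the two ends of the path at B3LYP-D3(BJ)/def2-SVP in the gas phase.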